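`c1c[nH:2][cH:6][cH:1]1`

Question: what does a methyl group on C6 do to the shift of H1 from C1 to C6 in a pyrrole ring?

The single change is the group on C6. In the hydrogen member, `c1c[nH:2][cH:6][cH:1]1`, this carbon carries a hydrogen atom; in the methyl member, `C[c:6]1[cH:1]cc[nH:2]1`, it carries a methyl group. Everything else in the ring is alike. C6 is bonded to N2 on one side and to C1 on the other, and it is the atom that receives the migrating hydrogen. The varied group therefore sits directly on an atom that takes up a bond.

The drawn reactions, `c1c[nH:2][cH:6][cH:1]1>>C1=[C-:1][CH2:6][NH:2][CH+]1` and `C[c:6]1[cH:1]cc[nH:2]1>>C[C@H:6]1[C-:1]=C[CH+][NH:2]1`, tell what must happen. C6-H1 forms and C1-H1 breaks. C1, C6 and H1 make up a ring of three atoms at the transition state. The product is drawn with a negative formal charge on C1 and a positive formal charge on the ring carbon on the other side of N2.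

Three things are open. How high is the barrier, and does the methyl group move it? How long are the two bonds to H1 at the saddle point, and which of them has come further? Where does the step end in energy?

For the energies, the level is ωB97M-V/def2-TZVP//B3LYP-D3(BJ)/def2-SVP in the gas phase and the energies are given in electronic energy, unless something else is named; a barrier is counted from the minimum at the reactant end of the path. With this convention, the calculation gives that the barrier of the methyl member and that of the hydrogen member lie 0.7 kcal/mol apart, which counts as about the same.

Now the transition states. The methyl group stands on C6. C6-H1 is the bond to ask about at the start, and C1-H1 comes next. In length, at this level of theory, C1-H1 at the transition state of the hydrogen member, 1.43 Å, is longer than C6-H1, 1.23 Å. For the other ring, C6-H1 at the transition state of the methyl member, 1.23 Å, is shorter than C1-H1, 1.44 Å.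

How far each bond has changed is judged by bond orders, and the bond orders are of Wiberg's kind, in the IAO basis, at B3LYP-D3(BJ)/def2-SVP. By this measure, C1-H1 and C6-H1 are about equally far along at the transition state of the hydrogen member, and at the transition state of the methyl member, C1-H1 and C6-H1 are about equally far along. Setting the two saddle points side by side, the calculation finds that the two members are about the same in the C6-H1 distance, the C1-H1 distance, the mean share of their change in bond order that the two forming and breaking bonds have made and the synchronicity, all at the transition state. As to the place along the path, the transition state is late in both members.

What remains is the end of the step, where the calculation gives that the reaction energy in electronic energy between the minima at the two ends of the path at ωB97M-V/def2-TZVP//B3LYP-D3(BJ)/def2-SVP in the gas phase for the hydrogen member, 64.1 kcal/mol, and that for the methyl member, 65.0 kcal/mol, are about the same.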